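Exam question: for the step `Nc1nc(O)c2c(n1)n([C@H]1C=C[C@@H](CO)O1)c(=O)n2C[CH:8]=[CH2:6].C1CCC([C:5]#[N+:4][O-:9])CC1>>Nc1nc(O)c2c(n1)n([C@H]1C=C[C@@H](CO)O1)c(=O)n2C[C@H:8]1[CH2:6][C:5](C2CCCCC2)=[N:4][O:9]1`, how high is the barrier, and what does its transition state look like?

This is a cycloaddition of a nitrile oxide to a terminal alkene.

The answer begins with the drawn structures. The substrate carries its alkene on a side chain: C6 is the terminal methylene end, and C8 is joined through a methylene group to a ring nitrogen of the fused bicyclic core. In the cyclohexyl nitrile oxide, C5 bears the cyclohexyl ring and is triply bonded to N4, which carries a positive formal charge, while O9 carries a negative one.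

Two bonds form: C6-C5 and C8-O9. C6-C8 becomes single, and C5-N4 is drawn as a double bond in the product. A five-membered ring closes in the product, and C8 is a stereocentre there.

How far apart are the two pairs of atoms at the saddle point? The optimised structure shows C6-C5 measuring 2.15 Å and C8-O9 at 2.24 Å in the transition state. In the product, the same pairs show a C6-C5 length of 1.51 Å at the product end of the path and a C8-O9 distance of 1.44 Å at the product end.

How much bonding do those distances carry? In what comes next, GFN2-xTB supplied the Wiberg bond orders and the charges. The saddle point has a C6-C5 bond order of 0.28 in the transition structure and a C8-O9 bond order of 0.21.

What of the bonds that the reactants bring with them? The same structure has a C6-C8 bond order of 1.67 in the transition state, a C5-N4 bond order of 2.10 and an N4-O9 bond order of 1.35.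

What remains is the energy: what does this arrangement cost, and what is the balance of the whole step?

The source of both geometries and energies is a neural network potential named OrbMol v2. The potential stands in for ωB97M-V with def2-TZVPD. A small network trained on similar steps at the potential's target DFT level corrected geometries and energies alike. For the energies, gas-phase electronic energy is meant, counted from the two partners' complex.

The calculation yields an activation barrier of 18.1 kcal/mol. For the step as a whole, the figure is a reaction energy that comes to -48.9 kcal/mol, from one end of the path to the other. One arrangement and conformer of the partners was followed, and a lower one may exist. Not drawn is a hydrogen bond at the end, from a hydroxyl hydrogen to N4.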